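`COC(=O)[C:5]#[N+:6][N-:8]C.c1coc([CH:1]=[O:2])n1`

Which bonds does this step make, which bonds does it reduce, and what stands on each side of it? C5-O2 and N8-C1 are the two new bonds in `COC(=O)[C:5]#[N+:6][N-:8]C.c1coc([CH:1]=[O:2])n1>>COC(=O)[C:5]1=[N:6][N:8](C)[C@H:1](c2ncco2)[O:2]1`, and on the way from left to right C5-N6 drops to a double bond and O2-C1 drops to a single bond. As drawn, from left to right, this step is a 1,3-dipolar cycloaddition of a nitrile imine to a carbonyl group.

On the left stand two separate molecules. One of them, `C[N-:8][N+:6]#[C:5]C(=O)OC`, is an open chain that runs from a methyl group on N8 to N6 and then to C5, and C5 carries a methyl ester group. As drawn, N6 bears the formal positive charge and N8 the formal negative charge. The other, `[O:2]=[CH:1]c1ncco1`, is an aldehyde: C1 bears one hydrogen and an oxazole ring, which is joined through the ring carbon lying between the ring oxygen and the ring nitrogen. On the right stands a single molecule, `COC(=O)[C:5]1=[N:6][N:8](C)[C@H:1](c2ncco2)[O:2]1`, which has no formal charges. Its new ring has five members, in the order C5, N6, N8, C1, O2, and so holds one oxygen, two nitrogens and two carbons. In this ring C5 bears the methyl ester group and N8 its methyl group. C1 is a stereocentre, drawn with one configuration, and its four neighbours are a hydrogen, the oxazole ring, N8 and O2.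

Both levels are run on one set of geometries, from B3LYP-D3(BJ)/def2-SVP; a reaction energy is the difference between the separate, relaxed molecules of the two sides; the energies are electronic, in the gas phase. The reaction energy of this step is -48.8 kcal/mol at B3LYP-D3(BJ)/def2-SVP, -55.6 kcal/mol at ωB97M-V/def2-TZVP; the shift is -6.8 kcal/mol. For this class (67 counted steps), the same change of level shifts the reaction energy by -5.9 kcal/mol in the median, by -7.6 kcal/mol to -4.9 kcal/mol in eight of ten; this step is among those counted and lies inside that span. With a further step of this class in hand, the reaction energy at ωB97M-V/def2-TZVP is estimated as the one at B3LYP-D3(BJ)/def2-SVP less 5.9 kcal/mol, allowing 1.7 kcal/mol, as far as that span reaches from the median; what the margin covers is the shift's spread among the counted steps, not the error of either level. On this step: -48.8 kcal/mol less 5.9 kcal/mol gives -54.7 kcal/mol; the value computed at ωB97M-V/def2-TZVP is -55.6 kcal/mol; 0.9 kcal/mol apart, inside the margin.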